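In `C[C:8]#[N+:5][CH-:3]/[C:6](C)=[C:9](/C1CCC1)[CH3:4]>>C/[CH:8]=[N:5]/[CH:3]=[C:6](/C)[C:9](C1CCC1)=[CH2:4]`, the bonds that have to be made and broken are H4-C8, which forms, and H4-C4, which breaks. The step drawn here, read from left to right, is a [1,6] shift of hydrogen from a methyl group, cis to the dipole on the far carbon of the vinyl group, to the nitrile carbon of a C-vinyl nitrile ylide, giving a 2-azatriene. What do you see in the reactant? Start at C8, which carries a methyl group and is triply bonded to N5. N5 bears the formal positive charge and is joined to C3, which has a single hydrogen and the formal negative charge. C3 is bonded to C6, which carries a methyl group of its own and has a double bond to C9. And where does H4 start? It sits on C4, the methyl carbon on C9, and C9 also carries a cyclobutyl group. What is new in the product, `[CH2:4]=[C:9](/[C:6](C)=[CH:3]\[N:5]=[CH:8]\C)C1CCC1`? C8 now bears the former H4 beside its methyl group and has a double bond to N5, and the formal charges on N5 and C3 are gone. C4 is a methylene end, as C4-C9 rises to a double bond. C6-C3 also rises to a double bond, and C9-C6 drops to a single bond. Geometries from B3LYP-D3(BJ)/def2-SVP; on them electronic energies in the gas phase, barriers from the reactant at its lowest located minimum. This step's barrier is 12.0 kcal/mol at B3LYP-D3(BJ)/def2-SVP and 14.5 kcal/mol at ωB97M-V/def2-TZVP: it moves by +2.5 kcal/mol. Eight of ten of the 166 steps of its class computed alike show a move between +2.0 kcal/mol and +3.6 kcal/mol, with a median of +2.8 kcal/mol: this step lies inside that span. The barrier at ωB97M-V/def2-TZVP of a next step computed alike is estimated by its barrier at B3LYP-D3(BJ)/def2-SVP with the class's median added, give or take 0.8 kcal/mol: it held in eight of ten or more of these steps. With no median added, this step's two barriers, 12.0 kcal/mol and 14.5 kcal/mol, are 2.5 kcal/mol apart; the sum with the median is 14.8 kcal/mol, 0.3 kcal/mol the distance left: within the allowance. The 166 steps counted do not include this step.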